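In `COC(=O)[C:5](S(C)(=O)=O)=[N+:1]=[N-:4].CC(=O)[C:7]#[CH:9]>>COC(=O)[C@:5]1(S(C)(=O)=O)[N:1]=[N:4][C:7](C(C)=O)=[CH:9]1`, C5 of the diazo molecule bears an ester group and a methylsulfonyl group, C7 of the alkyne bears an acetyl group, and C9 bears a hydrogen atom. As drawn, from left to right, this step is a 1,3-dipolar cycloaddition of a diazo compound to an alkyne. Two bonds form, C5-C9 and N4-C7. C5-N1 drops to a single bond, and C9-C7 drops to a double bond. The product holds a five-membered ring.

The forecaster reasoned that both partners were electron-poor. It reasoned that the two acceptor groups at C5 would stabilize the dipole and lower its donor orbital. It reasoned that the acetyl group would lower the acceptor orbital of the alkyne. A mediocre orbital match should result, with a barrier expected somewhat above that of a simple diazo compound adding to an activated alkyne. The forecaster judged that turning the triple bond and the diazo unit into two sigma bonds and two ring double bonds would release much energy. It expected the stabilized dipole and the loss of conjugation of both groups at C5 to moderate that release. The forecaster concluded that the reaction would be clearly exothermic but moderated.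

What follows is electronic energy at ωB97M-V/def2-TZVP on geometries from B3LYP-D3(BJ)/def2-SVP in the gas phase wherever nothing else is named, with each barrier counted from the separated molecules. The step faces a barrier in electronic energy above the separated molecules at ωB97M-V/def2-TZVP//B3LYP-D3(BJ)/def2-SVP in the gas phase that comes to 18.9 kcal/mol. On the height of this saddle point, the blind forecast of 21.0 kcal/mol for the barrier in electronic energy above the separated molecules at ωB97M-V/def2-TZVP//B3LYP-D3(BJ)/def2-SVP in the gas phase lies 2.1 kcal/mol over the calculated value.

The same saddle point also carries a barrier in electronic energy above the complex of the two partners at ωB97M-V/def2-TZVP//B3LYP-D3(BJ)/def2-SVP in the gas phase that comes to 20.4 kcal/mol. Counted from the complex of the two partners the barrier in electronic energy at B3LYP-D3(BJ)/def2-SVP in the gas phase is 6.6 kcal/mol higher than counted from the separated molecules. Keep basis-set superposition in mind: with a double-zeta basis, partners that sit close use each other's basis functions, so the complex and the saddle point both come out a few kcal/mol too low relative to the separated molecules.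

The geometries can stay while the method of the energy changes. With the saddle point and the minima on both sides kept as optimised at B3LYP-D3(BJ)/def2-SVP, the barrier in electronic energy above the separated molecules in the gas phase comes to 10.3 kcal/mol at B3LYP-D3(BJ)/def2-SVP, 15.9 kcal/mol at B3LYP-D3(BJ)/def2-TZVP, 15.5 kcal/mol at ωB97X-D/def2-SVP and 18.9 kcal/mol at ωB97M-V/def2-TZVP. Taken one at a time, in electronic energy in the gas phase, the change from B3LYP-D3(BJ)/def2-SVP to B3LYP-D3(BJ)/def2-TZVP//B3LYP-D3(BJ)/def2-SVP raises the barrier, counted from the separated molecules, by 5.6 kcal/mol. Likewise, in electronic energy in the gas phase, the change from B3LYP-D3(BJ)/def2-SVP to ωB97X-D/def2-SVP//B3LYP-D3(BJ)/def2-SVP raises the barrier, counted from the separated molecules, by 5.2 kcal/mol.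

The step ends in the ring product. The step has a reaction energy of -50.4 kcal/mol in electronic energy between the separate, relaxed molecules of the two sides at ωB97M-V/def2-TZVP//B3LYP-D3(BJ)/def2-SVP in the gas phase. The blind forecast of -31.0 kcal/mol for the reaction energy in electronic energy between the separate, relaxed molecules of the two sides at ωB97M-V/def2-TZVP//B3LYP-D3(BJ)/def2-SVP in the gas phase lies 19.4 kcal/mol over the calculated value. Its path has a reaction energy of -45.0 kcal/mol in electronic energy between the minima at the two ends of the path at ωB97M-V/def2-TZVP//B3LYP-D3(BJ)/def2-SVP in the gas phase. The path also shows a reaction energy of -43.3 kcal/mol in electronic energy between the minima at the two ends of the path at B3LYP-D3(BJ)/def2-SVP in the gas phase.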